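`C[Si](C)(C)[N:7]=[N+:9]=[N-:4].COC[CH:6]=[CH2:2]`

A trimethylsilyl group sits on N7, one end of the azide `C[Si](C)(C)[N:7]=[N+:9]=[N-:4]`, whose nitrogen chain runs N7, N9, N4 with a formal positive charge on N9 and a formal negative charge on N4. A methoxymethyl group and one hydrogen sit on C6 of the alkene `COC[CH:6]=[CH2:2]`, and its other alkene carbon, C2, is a methylene end. The product is `COC[C@H:6]1[N:4]=[N:9][N:7]([Si](C)(C)C)[CH2:2]1`. As drawn, from left to right, this step is a 1,3-dipolar cycloaddition of an azide to an alkene. Two bonds form: N7-C2 joins the silylated nitrogen to the methylene end, and N4-C6 joins the other end of the azide to the substituted alkene carbon. C2-C6 drops to a single bond, and N7-N9 drops to a single bond. The new molecule is a five-membered ring of C6, N4, N9, N7 and C2, with no formal charges and with its one double bond between N4 and N9. In this ring N7 has three neighbours: silicon, N9 and C2. C2 is a ring methylene group lying between N7 and C6. The neighbours of C6 are N4, C2, one hydrogen and the methoxymethyl group. C6 is a stereocentre of the product, drawn in one configuration. By reaction energy is meant the difference between the separate, relaxed molecules of the two sides; the energies are electronic, in the gas phase; the two levels differ in how the energy is computed, not in the structures: the geometries are those of B3LYP-D3(BJ)/def2-SVP. The reaction energy of this step is -23.6 kcal/mol at B3LYP-D3(BJ)/def2-SVP, -25.3 kcal/mol at ωB97M-V/def2-TZVP; that is a shift of -1.7 kcal/mol. In this class, with 636 steps counted, the shift has its median at -2.8 kcal/mol; -3.9 kcal/mol to -1.6 kcal/mol holds eight of ten; among those counted, this step lies inside that span. Given a further step of the class, the estimate of the reaction energy at ωB97M-V/def2-TZVP is the value at B3LYP-D3(BJ)/def2-SVP less 2.8 kcal/mol, allowing 1.2 kcal/mol, as far as that span reaches from the median; that margin is on the change of level alone. On this step: -23.6 kcal/mol less 2.8 kcal/mol gives -26.4 kcal/mol; the value computed at ωB97M-V/def2-TZVP is -25.3 kcal/mol, 1.1 kcal/mol away, inside the margin.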